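`COC(=O)C[N+:7](=[CH2:2])[O-:8].CO[CH:3]=[CH2:9]`

Take the methoxy group off C3 of the alkene and put a trifluoromethyl group there: what happens to the barrier?

The methoxy member is drawn as `COC(=O)C[N+:7](=[CH2:2])[O-:8].CO[CH:3]=[CH2:9]>>COC(=O)C[N:7]1[CH2:2][CH2:9][C@@H:3](OC)[O:8]1`, and the trifluoromethyl member as `COC(=O)C[N+:7](=[CH2:2])[O-:8].FC(F)(F)[CH:3]=[CH2:9]>>COC(=O)C[N:7]1[CH2:2][CH2:9][C@H:3](C(F)(F)F)[O:8]1`. Both start from the same partner, `COC(=O)C[N+:7](=[CH2:2])[O-:8]`, where N7 carries a methylene end, C2, and an oxygen, O8, as well as the side chain with the ester group. The alkene brings its own methylene end, C9, and the carbon C3 that holds the varied group: `CO[CH:3]=[CH2:9]` in one member and `FC(F)(F)[CH:3]=[CH2:9]` in the other. C2-C9 forms and O8-C3 forms in the same step. The alkene's C9-C3 drops to a single bond, and C2-N7 drops to a single bond as well. The product `COC(=O)C[N:7]1[CH2:2][CH2:9][C@@H:3](OC)[O:8]1` has a ring of five atoms, with N7 bonded to O8.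

Nothing else changes between the two members. The varied group sits directly on C3, an atom that takes on a new bond in this step, to O8. That leaves three open points for anyone planning this addition. How high is the barrier in each member? Does the new group reach only the bond at its own carbon, or also C2-C9, which starts on the neighbouring carbon? And where does the charge go on the atoms that react?

Throughout, energies are given in electronic energy at ωB97M-V/def2-TZVP//B3LYP-D3(BJ)/def2-SVP in the gas phase and a barrier is counted from the separated molecules, unless something else is named. In the calculation, going from the methoxy member to the trifluoromethyl member lowers the barrier in electronic energy above the separated molecules at ωB97M-V/def2-TZVP//B3LYP-D3(BJ)/def2-SVP in the gas phase by 1.4 kcal/mol, from 9.9 kcal/mol to 8.5 kcal/mol.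

Next, each member's transition state. By bond order is meant the Wiberg bond order in the IAO basis, by charge the IAO charge, at B3LYP-D3(BJ)/def2-SVP. The changed carbon points to O8-C3, and then to C2-C9 and to C2, the carbon at the far end of that bond. Set side by side, the two members are about the same in the share of its change in bond order that C2-C9 has made, the share of its change in bond order that O8-C3 has made and the charge on C2, all at the transition state. Seen along the whole path, the transition state is early in both members.

Where does the step end? Here the calculation shows that the reaction energy in electronic energy between the separate, relaxed molecules of the two sides at ωB97M-V/def2-TZVP//B3LYP-D3(BJ)/def2-SVP in the gas phase for the trifluoromethyl member, -39.4 kcal/mol, is higher than that for the methoxy member, -41.6 kcal/mol. For a second look at the barriers, the barrier in electronic energy above the separated molecules at B3LYP-D3(BJ)/def2-SVP in the gas phase for the trifluoromethyl member, 2.6 kcal/mol, is lower than that for the methoxy member, 4.0 kcal/mol.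

The difference between the members shows up on the atoms of the new bonds. Take C3 itself, the carbon that holds the varied group: the charge on C3 at the transition state of the trifluoromethyl member, -0.15 e, is more negative than that at the transition state of the methoxy member, 0.12 e. At its alkene neighbour, C9, the charge on C9 at the transition state of the methoxy member, -0.36 e, is more negative than that at the transition state of the trifluoromethyl member, -0.31 e. On the partner's side, at the oxygen that bonds to C3, the charge on O8 at the transition state of the trifluoromethyl member, -0.43 e, is more positive than that at the transition state of the methoxy member, -0.51 e.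

Does the charge on O8 go along with the barrier here?

In this pair the lower barrier in electronic energy above the separated molecules at ωB97M-V/def2-TZVP//B3LYP-D3(BJ)/def2-SVP in the gas phase goes with the less negative charge on O8 at the transition state.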